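A: Start from the drawing, `[H]/N=[C:4](/C/[CH:3]=[C:6](\C)O)[NH:5]O`. C4 is the amidine carbon: it carries the imine nitrogen, a methylene group and N5, and N5 bears a hydroxyl group. That methylene links C4 to C3. C3 is doubly bonded to C6, and C6 holds a methyl group and a hydroxyl group.

B: And the product?

A: `[H]/N=[C:4]1/C[CH:3]1[C:6](C)(O)[NH:5]O`. N5 has left C4 and now sits on C6. C3 is joined to C4, and with the methylene between them that gives a three-membered carbon ring with the imine outside it.

B: Bond by bond, then.

A: C4-C3 forms. N5-C6 forms. N5-C4 breaks. C6-C3 drops to a single bond.

B: Four atoms share all of that. What shape do they take at the saddle point?

A: The reacting atoms C3, C4, N5 and C6 form a ring of four atoms there.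

B: Then the questions. How high is the barrier, and how does the number differ once another level is applied to the same structures? State your conventions before any energy.

A: Throughout, the level is B3LYP-D3(BJ)/def2-SVP in the gas phase and the energies are given in electronic energy, unless something else is named; a barrier is counted from the minimum at the reactant end of the path.

B: Go on with the geometry's own level.

A: The optimised saddle point stands at a barrier in electronic energy above the minimum at the reactant end of the path at B3LYP-D3(BJ)/def2-SVP in the gas phase that comes to 70.3 kcal/mol. For the product side the calculation finds a 27.6 kcal/mol reaction energy in electronic energy between the minima at the two ends of the path at B3LYP-D3(BJ)/def2-SVP in the gas phase.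

B: Next by name is the same level with the dispersion term left off. What does a single point there give?

A: It yields a barrier in electronic energy above the minimum at the reactant end of the path at B3LYP/def2-SVP//B3LYP-D3(BJ)/def2-SVP in the gas phase that comes to 70.9 kcal/mol. Alongside it stands a 27.8 kcal/mol reaction energy in electronic energy between the minima at the two ends of the path at B3LYP/def2-SVP//B3LYP-D3(BJ)/def2-SVP in the gas phase.

B: And what is the dispersion term's part in the barrier?

A: On that point, at B3LYP-D3(BJ)/def2-SVP, in electronic energy, the D3(BJ) dispersion term moves the barrier, counted from the minimum at the reactant end of the path, by 0.6 kcal/mol, which counts as about the same.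

B: That leaves the third level, again as single points. What does it return?

A: The climb comes out as a barrier in electronic energy above the minimum at the reactant end of the path at ωB97M-V/def2-TZVP//B3LYP-D3(BJ)/def2-SVP in the gas phase that comes to 69.3 kcal/mol. The two minima are separated by a 24.4 kcal/mol reaction energy in electronic energy between the minima at the two ends of the path at ωB97M-V/def2-TZVP//B3LYP-D3(BJ)/def2-SVP in the gas phase.

B: How does that barrier stand against the geometry's own level?

A: As for the shift, in electronic energy in the gas phase, the change from B3LYP-D3(BJ)/def2-SVP to ωB97M-V/def2-TZVP//B3LYP-D3(BJ)/def2-SVP moves the barrier, counted from the minimum at the reactant end of the path, by 1.0 kcal/mol, which counts as about the same.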